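`C/[C:1]([CH3:7])=[CH:3]/[N-:8][N+:9]#[C:5]c1ccccc1F`

In the reactant, C5 carries an ortho-fluorophenyl ring and is drawn with a triple bond to N9, which bears a formal positive charge. N8, bonded to N9, bears a formal negative charge and links this unit to C3. C3 holds one hydrogen and a double bond to C1, and C1 carries two methyl groups; C7 is one of them, and H7 is one of its hydrogens. The reaction as drawn is `C/[C:1]([CH3:7])=[CH:3]/[N-:8][N+:9]#[C:5]c1ccccc1F>>C[C:1](=[CH2:7])/[CH:3]=[N:8]\[N:9]=[CH:5]\c1ccccc1F`. Reading across the arrow, H7-C7 breaks and H7-C5 forms. C7-C1 rises to a double bond, C3-N8 rises to a double bond and C1-C3 drops to a single bond, while N9-C5 is drawn triple on the left and double on the right. The step drawn here, read from left to right, is a [1,6] shift of hydrogen from a methyl group, cis to the dipole on the far carbon of the vinyl group, to the nitrile carbon of an N-vinyl nitrile imine, giving an azine. This shift is one of two rival steps of this nitrile imine, and this record does not show it to beat the other, ring closure to a 4H-pyrazole. How high is the saddle point that carries H7 from C7 to C5? And how does that figure read in each kind of energy? For the numbers that follow, the level is ωB97M-V/def2-TZVP//B3LYP-D3(BJ)/def2-SVP in the gas phase, the energies are given in electronic energy and a barrier is counted from the reactant at its lowest located minimum, unless something else is named. The hydrogen shift costs a barrier of 25.5 kcal/mol at ωB97M-V/def2-TZVP//B3LYP-D3(BJ)/def2-SVP in the gas phase, in electronic energy, above the reactant at its lowest located minimum. With the zero-point term included, the step has a barrier of 23.1 kcal/mol at ωB97M-V/def2-TZVP//B3LYP-D3(BJ)/def2-SVP in the gas phase, in electronic energy with zero-point energy, above the reactant at its lowest located minimum. The thermal correction to the next kind of energy places it at a barrier of 22.1 kcal/mol at ωB97M-V/def2-TZVP//B3LYP-D3(BJ)/def2-SVP in the gas phase, in enthalpy, above the reactant at its lowest located minimum. The free energy of activation is the difference in Gibbs free energy between the transition state and the reactant, the quantity that enters the rate constant of the step. The harmonic treatment of all modes gives a barrier of 25.2 kcal/mol at ωB97M-V/def2-TZVP//B3LYP-D3(BJ)/def2-SVP in the gas phase, in free energy (harmonic, 1 atm), above the reactant at its lowest located minimum. A separate treatment of the low modes gives a barrier of 24.4 kcal/mol at ωB97M-V/def2-TZVP//B3LYP-D3(BJ)/def2-SVP in the gas phase, in free energy (low modes after Grimme, 1 atm), above the reactant at its lowest located minimum. Changing the standard state in the harmonic treatment gives a barrier of 25.2 kcal/mol at ωB97M-V/def2-TZVP//B3LYP-D3(BJ)/def2-SVP in the gas phase, in free energy (harmonic, 1 M), above the reactant at its lowest located minimum. The same change in the low-mode treatment gives a barrier of 24.4 kcal/mol at ωB97M-V/def2-TZVP//B3LYP-D3(BJ)/def2-SVP in the gas phase, in free energy (low modes after Grimme, 1 M), above the reactant at its lowest located minimum. Where does the step lead? The step to the azine has a reaction energy of -23.5 kcal/mol at B3LYP-D3(BJ)/def2-SVP in the gas phase, in electronic energy, between the minima at the two ends of the path. It has a reaction energy of -30.4 kcal/mol at ωB97M-V/def2-TZVP//B3LYP-D3(BJ)/def2-SVP in the gas phase, in electronic energy, between the minima at the two ends of the path.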